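In `CC[CH:1]=[N+:9]=[N-:5].NC(=O)[CH:7]=[CH2:8]>>CC[C@@H:1]1[N:9]=[N:5][CH2:8][C@H:7]1C(N)=O`, an ethyl group sits on C1 and a carboxamide group sits on C7. The step drawn here, read from left to right, is a 1,3-dipolar cycloaddition of a diazo compound to an alkene.

What does each reactant bring to the step? The diazo compound `CC[CH:1]=[N+:9]=[N-:5]` has a chain of three atoms: C1, N9 and N5. C1 carries the ethyl group and one hydrogen, N9 bears a formal positive charge, and the end atom N5 bears a formal negative charge. The alkene `[CH2:8]=[CH:7]C(N)=O` has C7, which carries the carboxamide group and one hydrogen, doubly bonded to C8, a methylene end with no substituent.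

Which atoms become joined? The carbon end of the chain, C1, meets C7, and C1-C7 forms. The nitrogen end of the chain, N5, meets C8, and N5-C8 forms. Two bonds form in the same step, one at each end of the chain.

What becomes of the multiple bonds? C1-N9 drops to a single bond. C7-C8 drops to a single bond. N9-N5 is drawn double on each side of the arrow. No bond is drawn as breaking, and every atom of the two reactants stays in the one product.

What is new in the product? `CC[C@@H:1]1[N:9]=[N:5][CH2:8][C@H:7]1C(N)=O` has a five-membered ring of three carbons and two nitrogens, closed by the new bonds C1-C7 and N5-C8. The formal charges on N9 and N5 are gone. C1 and C7 are drawn as stereocentres, each with its configuration specified, and C8 now bears two hydrogens between N5 and C7.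

Geometries from B3LYP-D3(BJ)/def2-SVP; on them electronic energies in the gas phase, barriers from the separated molecules. From B3LYP/def2-SVP to B3LYP-D3(BJ)/def2-SVP this step's barrier goes from 14.3 kcal/mol to 6.6 kcal/mol: by -7.7 kcal/mol. Over 633 steps of the class, computed alike, that change has a median of -8.4 kcal/mol; its middle eight tenths run from -10.2 kcal/mol to -6.8 kcal/mol: this step lies inside that span. In eight of ten or more of these steps the class's median, added to the barrier at B3LYP/def2-SVP, gave the barrier at B3LYP-D3(BJ)/def2-SVP to within 1.8 kcal/mol: on a next step of the class computed alike allow for that much. For this step too the sum came within the allowance: 5.9 kcal/mol, 0.7 kcal/mol from its barrier at B3LYP-D3(BJ)/def2-SVP.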